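`CO[C:4]1=[CH:9][C:5](=O)[C@@H:3]1OC(F)(F)F>>CO/[C:4]([CH:9]=[C:5]=O)=[CH:3]/OC(F)(F)F`

`CO[C:4]1=[CH:9][C:5](=O)[C@@H:3]1CC#N>>CO/[C:4]([CH:9]=[C:5]=O)=[CH:3]/CC#N`

The two reactions shown share their class: either one, taken from left to right as drawn, is an electrocyclic ring opening of a cyclobutenone to a vinylketene.

Both the trifluoromethoxy member and the cyanomethyl member start from the same four-membered carbon ring, which carries a methoxy group and a carbonyl oxygen. In each reactant the ring runs C3, C4, C9, C5 and back to C3; the methoxy group stands on C4, the carbonyl oxygen on C5, and C4 and C9 share the ring's double bond. On the right-hand side of each reaction the ring is gone, and an open chain runs from C3 through C4 and C9 to C5. The bond changes are the same in the two reactions. C5-C3 breaks. C3-C4 rises to a double bond, C5-C9 rises to a double bond, and C9-C4 drops to a single bond. The one group that is changed stands on C3: a trifluoromethoxy group, attached through its oxygen, in the trifluoromethoxy member, and a cyanomethyl group, attached through its methylene carbon, in the cyanomethyl member. C3 is itself an atom whose bonds change. On the left-hand side the group sits on the ring carbon bonded to C5; on the right-hand side it sits on the end of the new double bond to C4.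

The level B3LYP-D3(BJ)/def2-SVP and the gas phase are common to the four reaction energies; the four numbers rest on the structures optimised at B3LYP-D3(BJ)/def2-SVP, on which the harmonic frequencies are computed at the same level; both reaction energies are defined alike: the difference between the reactant and the product, each at its lowest located minimum, with the left-hand side subtracted; lower means more negative or less positive, and a lower member is named only where the two differ by more than 1.0 kcal/mol; free energy is meant at 298.15 K, with each molecule as an ideal gas at 1 atm. The reaction energies in electronic energy are 1.0 kcal/mol (the trifluoromethoxy member) and 2.2 kcal/mol (the cyanomethyl member); the two differ by 1.2 kcal/mol, with the trifluoromethoxy member the lower. Taken in free energy, the reaction energy is -1.0 kcal/mol in the trifluoromethoxy member's case and -0.1 kcal/mol in the cyanomethyl member's, 0.9 kcal/mol from each other: no lower member is named. Subtracting the trifluoromethoxy member's reaction energy from the cyanomethyl member's gives the energy of a formal exchange: the cyanomethyl member's reaction forwards, the trifluoromethoxy member's backwards. The step from electronic energy to free energy changes the reaction energy of the trifluoromethoxy member by -2.0 kcal/mol and that of the cyanomethyl member by -2.3 kcal/mol; the difference was +1.2 kcal/mol and becomes +0.9 kcal/mol: a change of 0.3 kcal/mol. From 256 reactions of this class 275 pairs were formed and counted: by size, reaction energies shift by 2.0 kcal/mol in the median and differences change by 0.5 kcal/mol; eight in ten differences change by no more than 1.0 kcal/mol; 198 pairs can be ranked in electronic energy, and in free energy the ranking is unchanged in 188, reversed in none and lost, as too close, in 10; this pair was itself counted. On a further pair from this class, the difference in electronic energy is kept as the estimate in free energy, with 1.0 kcal/mol either way covering eight cases out of ten; in 188 of the 198 ranked pairs the lower member stays the same; single reaction energies are shifted at least twice as much, 2.0 kcal/mol against 0.5 kcal/mol in the median; agreement between the two settings is counted; the accuracy of the harmonic treatment is a separate matter. Held against that rule, this pair's difference changes by 0.3 kcal/mol, within the rule's 1.0 kcal/mol; in electronic energy the lower reaction energy belongs to the trifluoromethoxy member; in free energy the call is too close.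

How often such an estimate holds was counted on some computed cases of the class; for further cases it may hold less often.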